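`CO[C:3](=[CH2:5])[N-:7][N+:1]#[C:9]c1ccccc1>>CO[C:3]1=[N:7][N:1]=[C:9](c2ccccc2)[CH2:5]1`

`c1ccc([C:9]#[N+:1][N-:7][C:3](c2cccnc2)=[CH2:5])cc1>>c1ccc([C:9]2=[N:1][N:7]=[C:3](c3cccnc3)[CH2:5]2)cc1`

As drawn, from left to right, either reaction is a 1,5-electrocyclisation of an N-vinyl nitrile imine.

Single change between the two structures: the group on C3. The methoxy member has a methoxy group there, joined through its oxygen; the 3-pyridyl member has a 3-pyridyl ring there, joined through a ring carbon. Everything else is drawn alike.

Each reactant is an open chain, a nitrile imine with a vinyl group on one nitrogen. C9 bears a phenyl ring and is triple-bonded to N1, which carries the plus charge. N1 is joined to N7, which carries the minus charge. N7 is joined to C3, and C3 is double-bonded to C5, the methylene end.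

For both members, C9-C5 forms: this is the one new bond, and it joins the two ends of the chain, so a ring closes. No bond breaks as drawn. C3-C5 drops to a single bond, N7-C3 rises to a double bond, and C9-N1 goes from triple to double.

Where the group sits: C3 gains no new bond, but it stands right next to C5, the atom that does, and its own bonds to C5 and N7 both change. The phenyl ring stays on C9, the other end of the new bond.

Each product is a neutral five-membered ring with two adjacent nitrogens. Going round it: C3, N7, N1, C9, C5, with C5 now a methylene between the carbon bearing the group and the carbon bearing the phenyl ring.

Electronic energy and the level B3LYP-D3(BJ)/def2-SVP hold for every barrier here; the energies in both media rest on the geometries optimised in the gas phase; for either member a barrier is the height above the reactant at its lowest located minimum; a gap is called only where it is larger than 1.0 kcal/mol.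

For the methoxy member the barrier in the gas phase is 13.4 kcal/mol, for the 3-pyridyl member it is 16.0 kcal/mol: the methoxy member has the lower one, by 2.6 kcal/mol.

The methoxy member's barrier stands at 14.0 kcal/mol and the 3-pyridyl member's at 16.1 kcal/mol in a conductor-like polarizable continuum model of acetonitrile; between the two lies a gap of 2.1 kcal/mol, the methoxy member being the lower.

With the change of medium the methoxy member's barrier moves by +0.6 kcal/mol and the 3-pyridyl member's by +0.1 kcal/mol; the gap between the two, counted as the 3-pyridyl member's barrier less the methoxy member's, changes from +2.6 kcal/mol to +2.1 kcal/mol, by 0.5 kcal/mol.

With 86 pairs of 59 reactions of this class counted, by size, the median move is 0.5 kcal/mol for a barrier and 0.4 kcal/mol for a gap, and eight gaps of ten move by 0.7 kcal/mol or less; the order that is called in the gas phase, in 41 pairs, stands in the conductor-like model of acetonitrile in 29, is turned round in none and is too close to call in 12; the count holds this pair too.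

When a further pair of the class is taken up, what the gap is in the gas phase serves as the estimate in the conductor-like model of acetonitrile, and 0.7 kcal/mol is what eight of ten keep within; the barriers themselves move somewhat further: 0.5 kcal/mol in the median against 0.4 kcal/mol, less than twice as far; these numbers are on the change of medium alone, not on how true the continuum model is.

This pair's own move of the gap, 0.5 kcal/mol, lies within the 0.7 kcal/mol of eight in ten; and the order stands: the lower barrier is the methoxy member's in the gas phase and in the conductor-like model of acetonitrile.

How often such an estimate holds was counted on some computed cases of the class; for further cases it may hold less often.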